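`C[CH3:8].[H]/N=[CH:1]\[N:9](N)N`

On seeing the two structures, the forecaster pictured a four-centre exchange. The drawn change is plain: C8-C1 forms and H8-N9 forms, while C8-H8 breaks and N9-C1 breaks, and the four reacting atoms close a ring of four atoms at the transition state. The forecaster reasoned that a hydrogen passed between two partners inside such a quadrilateral would find poor orbital overlap. It reasoned further that the link from the imine carbon to the departing nitrogen should have to be cut to a large extent before the alkyl carbon could attach. The imine group was thought to offer only slight help, and the forecaster judged that the alkyl carbon would carry no polarising group of its own. Neither end was expected to be activated, so a very costly step was expected. For the geometry, the forecaster pictured a new carbon-carbon contact that would still be long. The carbon-hydrogen bond should be clearly stretched in that picture, with the hydrogen expected to lie close to its new nitrogen. The forecaster argued that bond making and bond breaking would stand about midway and that the energies of the two sides would roughly balance, so the saddle point should lie in the middle of the path.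

Now the calculation. To fix the names, partner A is `C[CH3:8]`, which bears H8 and C8, and partner B is `[H]/N=[CH:1]\[N:9](N)N`, which bears C1 and N9. The geometry comes before any energy. At the optimised saddle point the new carbon-carbon contact appears as C8-C1 at 2.24 Å at the transition state, against C8-C1 at 1.50 Å at the product end of the path. The blind forecast of 2.10 Å for C8-C1 at the transition state came out 0.14 Å too short, which counts as a hit. The bond that releases the hydrogen starts as C8-H8 at 1.10 Å at the reactant end of the path, and the saddle point has C8-H8 at 1.69 Å at the transition state. On this second length, the forecast of 1.45 Å for C8-H8 came out 0.24 Å too short. The other two edges of the ring are H8-N9 at 1.13 Å and N9-C1 at 1.57 Å. The motion across the saddle point is described by a single imaginary frequency of 1181i cm-1, and of the stretching of the four forming and breaking bonds in the imaginary mode, C8-H8 makes up 74%.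

The cost is the next question, and it needs a convention: energies are given in electronic energy at M06-2X/def2-TZVP//B3LYP-D3(BJ)/def2-SVP in the gas phase, unless something else is named, and a barrier is counted from the complex of the two partners. Counted from the free partners, the computed step has a barrier in electronic energy above the separated molecules at B3LYP-D3(BJ)/def2-SVP in the gas phase that comes to 82.0 kcal/mol. This figure can be split between the two molecules: the 62.1 kcal/mol of electronic energy to distort partner A, the 23.2 kcal/mol of electronic energy to distort partner B and the electronic interaction energy of -3.3 kcal/mol between them add up to the barrier of 82.0 kcal/mol in electronic energy above the separated molecules at B3LYP-D3(BJ)/def2-SVP in the gas phase. The two ends of the path are separated by a 6.9 kcal/mol reaction energy in electronic energy between the minima at the two ends of the path at M06-2X/def2-TZVP//B3LYP-D3(BJ)/def2-SVP in the gas phase. At this level, the step is more uphill than the rough balance that the forecaster expected. From the complex, the climb is a barrier in electronic energy above the complex of the two partners at M06-2X/def2-TZVP//B3LYP-D3(BJ)/def2-SVP in the gas phase that comes to 87.3 kcal/mol. As to this height, the blind forecast of 68.0 kcal/mol for the barrier in electronic energy above the complex of the two partners at M06-2X/def2-TZVP//B3LYP-D3(BJ)/def2-SVP in the gas phase came out 19.3 kcal/mol too low.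

What remains is the place of the saddle point on the path, which is read from bond orders; bond orders are Wiberg bond orders in the IAO basis and charges are IAO charges, at B3LYP-D3(BJ)/def2-SVP. Bond by bond, C8-H8 stands at 79% of its change in bond order at the transition state and H8-N9 stands at 66% of its change in bond order. For the two bonds at C1, C8-C1 stands at 33% of its change in bond order, and N9-C1 stands at 33% of its change in bond order. N9-C1 is thus less far cut than the forecaster guessed, and is level with C8-C1 rather than ahead of it. Over the whole ring, the four forming and breaking bonds have made 53% of their change in bond order on average. The blind forecast that the transition state would be central holds: the transition state is central.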